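`C[c:2]1[n:1][cH:11][cH:8][n:4][n:6]1.CC(C)(C)[CH:10]=[CH2:3]`

I look at the groups first. C2 carries a methyl group and sits between N1 and N6. C8 carries a hydrogen and sits between C11 and N4. C10 carries the tert-butyl group, and C3 is the bare methylene end of the double bond. The step as drawn runs `C[c:2]1[n:1][cH:11][cH:8][n:4][n:6]1.CC(C)(C)[CH:10]=[CH2:3]>>CC(C)(C)[C@H:10]1[C@:2]2(C)[N:1]=[CH:11][C@@H:8]([N:4]=[N:6]2)[CH2:3]1`. The step drawn here, read from left to right, is a Diels-Alder reaction of an azine with an alkene. C2-C10 and C8-C3 are the new bonds. C10-C3 drops to a single bond. N6-N4 rises to a double bond.

Now the height of the climb. From these structures one would expect the three ring nitrogens to lower the orbitals of the ring. The alkene should act as a mild donor. The forecaster reasoned that the orbital gap would stay fairly wide without a strong donor on the alkene. It expected the tert-butyl group on C10 and the methyl group on C2 to add a cost at the forming C2-C10 bond. The forecaster concluded that both costs would show in the barrier.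

And the end of the step? The forecaster reasoned that giving up aromatic stabilization would be the main cost. It expected two new carbon-carbon sigma bonds in place of two pi bonds to be the main gain. It expected the aromatic loss to eat much of that gain. It expected a negative reaction energy for the isolated product.

I fix my convention before I take any energy: barriers are counted from the separated molecules; unless something else is named they are given in electronic energy, in the gas phase, at ωB97M-V/def2-TZVP//B3LYP-D3(BJ)/def2-SVP. The calculation arrives at a barrier in electronic energy above the separated molecules at ωB97M-V/def2-TZVP//B3LYP-D3(BJ)/def2-SVP in the gas phase that comes to 26.1 kcal/mol. The blind forecast of 29.0 kcal/mol for the barrier in electronic energy above the separated molecules at ωB97M-V/def2-TZVP//B3LYP-D3(BJ)/def2-SVP in the gas phase lies 2.9 kcal/mol over the calculated value.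

That is the bare electronic energy, and I go on from it one kind at a time. Zero-point energy is the vibrational energy that a molecule keeps even in its lowest vibrational state. With that term included, I have a barrier in electronic energy with zero-point energy above the separated molecules at ωB97M-V/def2-TZVP//B3LYP-D3(BJ)/def2-SVP in the gas phase that comes to 28.1 kcal/mol. Going from electronic energy to electronic energy with zero-point energy at B3LYP-D3(BJ)/def2-SVP in the gas phase raises the barrier, counted from the separated molecules, by 2.0 kcal/mol.

Enthalpy is next, and I get a barrier in enthalpy above the separated molecules at ωB97M-V/def2-TZVP//B3LYP-D3(BJ)/def2-SVP in the gas phase that comes to 27.1 kcal/mol. Going from electronic energy to enthalpy at B3LYP-D3(BJ)/def2-SVP in the gas phase moves the barrier, counted from the separated molecules, by 1.0 kcal/mol, which counts as about the same.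

Free energy comes after that, with a barrier in free energy (harmonic, 1 atm) above the separated molecules at ωB97M-V/def2-TZVP//B3LYP-D3(BJ)/def2-SVP in the gas phase that comes to 42.2 kcal/mol. Going from electronic energy to free energy (harmonic, 1 atm) at B3LYP-D3(BJ)/def2-SVP in the gas phase raises the barrier, counted from the separated molecules, by 16.1 kcal/mol.

Now the low modes. I take a barrier in free energy (low modes after Grimme, 1 atm) above the separated molecules at ωB97M-V/def2-TZVP//B3LYP-D3(BJ)/def2-SVP in the gas phase that comes to 42.5 kcal/mol. Going from electronic energy to free energy (low modes after Grimme, 1 atm) at B3LYP-D3(BJ)/def2-SVP in the gas phase raises the barrier, counted from the separated molecules, by 16.4 kcal/mol.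

The standard state is the last thing to vary. I find a barrier in free energy (harmonic, 1 M) above the separated molecules at ωB97M-V/def2-TZVP//B3LYP-D3(BJ)/def2-SVP in the gas phase that comes to 40.3 kcal/mol. Going from electronic energy to free energy (harmonic, 1 M) at B3LYP-D3(BJ)/def2-SVP in the gas phase raises the barrier, counted from the separated molecules, by 14.2 kcal/mol. The final combination is a barrier in free energy (low modes after Grimme, 1 M) above the separated molecules at ωB97M-V/def2-TZVP//B3LYP-D3(BJ)/def2-SVP in the gas phase that comes to 40.6 kcal/mol. Going from electronic energy to free energy (low modes after Grimme, 1 M) at B3LYP-D3(BJ)/def2-SVP in the gas phase raises the barrier, counted from the separated molecules, by 14.5 kcal/mol.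

I go back to electronic energy and vary the level. Keeping the structures of the saddle point and of the minima on both sides as B3LYP-D3(BJ)/def2-SVP gave them, the barrier in electronic energy above the separated molecules in the gas phase is 21.7 kcal/mol at B3LYP-D3(BJ)/def2-SVP, 26.0 kcal/mol at M06-2X/def2-TZVP, 18.5 kcal/mol at PBE0-D3(BJ)/def2-SVP and 26.1 kcal/mol at ωB97M-V/def2-TZVP. Set against the geometry's own level, in electronic energy in the gas phase, the change from B3LYP-D3(BJ)/def2-SVP to M06-2X/def2-TZVP//B3LYP-D3(BJ)/def2-SVP raises the barrier, counted from the separated molecules, by 4.3 kcal/mol. On the other side, in electronic energy in the gas phase, the change from B3LYP-D3(BJ)/def2-SVP to PBE0-D3(BJ)/def2-SVP//B3LYP-D3(BJ)/def2-SVP lowers the barrier, counted from the separated molecules, by 3.2 kcal/mol.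

Where does the step lead? I note a -2.8 kcal/mol reaction energy in electronic energy between the minima at the two ends of the path at B3LYP-D3(BJ)/def2-SVP in the gas phase. I also note a -9.1 kcal/mol reaction energy in electronic energy between the minima at the two ends of the path at ωB97M-V/def2-TZVP//B3LYP-D3(BJ)/def2-SVP in the gas phase. The calculation has a -14.0 kcal/mol reaction energy in electronic energy between the separate, relaxed molecules of the two sides at ωB97M-V/def2-TZVP//B3LYP-D3(BJ)/def2-SVP in the gas phase. The blind forecast of -14.0 kcal/mol for the reaction energy in electronic energy between the separate, relaxed molecules of the two sides at ωB97M-V/def2-TZVP//B3LYP-D3(BJ)/def2-SVP in the gas phase is exactly the calculated value and counts as a hit.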